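How high is the barrier of the step below, and what does its place among the steps of its class give for a next step of that class?

In the reactant `C[C:4]1=[C:8](c2ccncc2)[CH2:1][S:7](=O)(=O)[CH2:5]1`, a methyl group sits on C4, and a pyridine ring, joined through the carbon opposite its nitrogen, sits on C8. C4 and C8 are the two carbons of the ring double bond, and the ring has five members: C4, C8, C1, S7 and C5. C1 and C5 are methylene carbons, each bonded to S7, which bears two oxygens as a sulfone. Drawn in full, the step is `C[C:4]1=[C:8](c2ccncc2)[CH2:1][S:7](=O)(=O)[CH2:5]1>>C[C:4]([C:8](c1ccncc1)=[CH2:1])=[CH2:5].O=[S:7]=O`. The step drawn here, read from left to right, is a cheletropic loss of sulfur dioxide from a 3-sulfolene to a diene. Two bonds break, C1-S7 and C5-S7, and S7 leaves with its two oxygens as `O=S=O`. C1-C8 rises to a double bond, C4-C5 rises to a double bond, and C8-C4 drops to a single bond. The product `[CH2:5]=[C:4](C)[C:8](=[CH2:1])c1ccncc1` is an open diene with C1 and C5 as its two methylene ends.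

Counted from the reactant at its lowest located minimum: electronic energies, gas phase, geometries from B3LYP-D3(BJ)/def2-SVP throughout. The barrier of this step: 20.5 kcal/mol at B3LYP-D3(BJ)/def2-SVP; 27.1 kcal/mol at B3LYP-D3(BJ)/def2-TZVP; the move, +6.6 kcal/mol. That move has a median of +5.2 kcal/mol in its class (488 steps computed alike) and runs from +3.7 kcal/mol to +6.3 kcal/mol in eight of ten: this step lies over the upper end of that span. For a next step computed alike expect the barrier at B3LYP-D3(BJ)/def2-TZVP within 1.5 kcal/mol of its barrier at B3LYP-D3(BJ)/def2-SVP plus the class's median: eight of ten or more of the counted steps lay inside. Taken as it is, this step's barrier at B3LYP-D3(BJ)/def2-SVP misses the one at B3LYP-D3(BJ)/def2-TZVP by 6.6 kcal/mol; with the median added the sum reads 25.7 kcal/mol and misses by 1.4 kcal/mol: within the allowance; the allowance is the longer of the span's two sides from the median, so a step beyond the end nearer the median can still lie within the allowance. The 488 steps counted include this step. This step's barrier is better taken from ωB97M-V/def2-TZVP, which on the same geometries gives 35.0 kcal/mol.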